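The bonds to make and break in `CCCc1ccc([N:1]2[CH2:7][C:8]2(C#N)C#N)cc1>>CCCc1ccc([N+:1](=[CH2:7])[C-:8](C#N)C#N)cc1` are these: C8-C7 breaks and N1-C7 rises to a double bond, and no pair of atoms is joined that was apart in the starting material. One molecule goes in and one molecule comes out, with no partner on either side. The starting molecule is neutral and carries a three-membered ring of one nitrogen and two carbons. Its nitrogen, N1, has three single bonds, all to carbon: one to each of the two ring carbons and one to an aryl group. That aryl group is a benzene ring with a straight propyl chain at the position opposite the nitrogen. C7 is the ring's methylene carbon and carries two hydrogens and no other group. C8 carries no hydrogen; its two outside bonds go to two cyano groups, both joined through their carbon atoms. What is new in the product is an open chain of three atoms in place of the ring: C7 is now a methylene end on N1, N1 bears a formal positive charge, and C8 bears a formal negative charge.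

As drawn, this reaction is a ring opening of an aziridine to an azomethine ylide; a card (the numbers of one class's reactions, counted together) of that class is counted over 49 such reactions that we have computed ourselves; without exception they start from an aziridine-2,2-dicarbonitrile with an aryl or hetaryl group on nitrogen. Measured from the minimum at the reactant end of the path, every barrier here is an electronic energy at ωB97M-V/def2-TZVP//B3LYP-D3(BJ)/def2-SVP in the gas phase. With 32.6 kcal/mol as their median, eight of ten of the card's barriers fall between 32.1 kcal/mol and 33.5 kcal/mol. How far the median of the others carries as an estimate, the members show: left out in turn and given it, they are missed by 0.6 kcal/mol on the mean; for 98% of them it lies within two kcal/mol. Without this reaction in the count the card's median, its estimate, is 32.6 kcal/mol. 32.2 kcal/mol is the barrier from this reaction's own calculation. This reaction's barrier falls at the lower edge of the span of eight of ten of the card's barriers, within 0.1 kcal/mol of that end. The estimate stands 0.4 kcal/mol too high, which is smaller than the 0.6 kcal/mol that the card errs by on the mean. At the saddle point, C8-C7 spans 2.00 Å to 2.02 Å over the card's middle eight tenths, is estimated at 2.01 Å and calculated at 2.00 Å.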